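What does "the barrier" mean for the addition of the diazo compound `COC(=O)C(C#N)=[N+]=[N-]` to `C=CCC=C`, and which values does one saddle point take when the way of counting changes?

The labelled reaction is `COC(=O)[C:4](C#N)=[N+:8]=[N-:5].C=CC[CH:7]=[CH2:3]>>C=CC[C@H:7]1[C@@:4](C#N)(C(=O)OC)[N:8]=[N:5][CH2:3]1`. C4, the diazo carbon, carries the ester group and the cyano group, and it is bonded to N8, which in turn is bonded to the terminal N5. On the other partner, C7 and C3 are the two carbons of one alkene: C7 carries the allyl group and C3 is the methylene end. The second alkene of that molecule stands outside the reaction. C4-C7 forms and N5-C3 forms in the same step. C4-N8 drops to a single bond, and C7-C3 drops to a single bond. The product ring holds five atoms: C4, N8, N5, C3 and C7.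

Three things stay open. How high does the saddle point lie above the separated molecules? How far does that figure move when the level of theory changes? And how far does it move when a continuum solvent enters?

Unless something else is named, an energy here is an electronic energy at ωB97M-V/def2-TZVP on geometries from B3LYP-D3(BJ)/def2-SVP in the gas phase, and a barrier is counted from the separated molecules. On that footing, the step has a barrier in electronic energy above the separated molecules at ωB97M-V/def2-TZVP//B3LYP-D3(BJ)/def2-SVP in the gas phase that comes to 21.2 kcal/mol.

The level of theory comes next. Keeping the structures of the saddle point and of the minima on both sides as B3LYP-D3(BJ)/def2-SVP gave them, the barrier in electronic energy above the separated molecules in the gas phase is 15.0 kcal/mol at B3LYP-D3(BJ)/def2-SVP, 23.6 kcal/mol at B3LYP/6-31G(d), 17.7 kcal/mol at PBE0-D3(BJ)/def2-TZVP, 19.1 kcal/mol at ωB97X-D/def2-SVP and 21.2 kcal/mol at ωB97M-V/def2-TZVP.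

Each of these can also be set against the level that supplied the geometries. Taking them in turn, in electronic energy in the gas phase, the change from B3LYP-D3(BJ)/def2-SVP to B3LYP/6-31G(d)//B3LYP-D3(BJ)/def2-SVP raises the barrier, counted from the separated molecules, by 8.6 kcal/mol. Next, in electronic energy in the gas phase, the change from B3LYP-D3(BJ)/def2-SVP to PBE0-D3(BJ)/def2-TZVP//B3LYP-D3(BJ)/def2-SVP raises the barrier, counted from the separated molecules, by 2.7 kcal/mol. Likewise, in electronic energy in the gas phase, the change from B3LYP-D3(BJ)/def2-SVP to ωB97X-D/def2-SVP//B3LYP-D3(BJ)/def2-SVP raises the barrier, counted from the separated molecules, by 4.1 kcal/mol.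

The continuum solvents come last. With the conductor-like model, going from the gas phase to a conductor-like polarizable continuum model of acetonitrile at B3LYP-D3(BJ)/def2-SVP, in electronic energy, raises the barrier, counted from the separated molecules, by 1.4 kcal/mol. With the other model, going from the gas phase to the SMD (solvation model based on density) continuum model of acetonitrile at B3LYP-D3(BJ)/def2-SVP, in electronic energy, moves the barrier, counted from the separated molecules, by 0.2 kcal/mol, which counts as about the same.

Two further cases remain. Going from the gas phase to a conductor-like polarizable continuum model of toluene at B3LYP-D3(BJ)/def2-SVP, in electronic energy, moves the barrier, counted from the separated molecules, by 0.8 kcal/mol, which counts as about the same. In the last case, going from the gas phase to the SMD (solvation model based on density) continuum model of toluene at B3LYP-D3(BJ)/def2-SVP, in electronic energy, moves the barrier, counted from the separated molecules, by 0.4 kcal/mol, which counts as about the same.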